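`F/[CH:9]=[CH:1]/[CH:5]=[CH2:4].O=C1NC(=O)[CH:7]=[CH:6]1`

The forecaster reasoned at once that both carbonyl groups of the five-membered ring would pull density from C6 and C7. I write the step down: `F/[CH:9]=[CH:1]/[CH:5]=[CH2:4].O=C1NC(=O)[CH:7]=[CH:6]1>>O=C1NC(=O)[C@@H:7]2[C@H:9](F)[CH:1]=[CH:5][CH2:4][C@H:6]12`. As drawn, from left to right, this step is a Diels-Alder reaction. Partner A is `[CH2:4]=[CH:5]/[CH:1]=[CH:9]/F`, which bears C1, C4, C5 and C9, and partner B is `O=C1[CH:6]=[CH:7]C(=O)N1`, which bears C6 and C7.

I read the drawing before anything else. The chain of partner A runs C9, C1, C5, C4. The fluorine stands on C9, at one end of that chain, and C4 is a bare methylene end. In partner B, C6 and C7 are joined to each other, and each has a carbonyl carbon as its neighbour in the ring. Two bonds form, C4-C6 and C9-C7. C5-C1 rises to a double bond. C4-C5, C1-C9 and C6-C7 each drop to a single bond. The new ring holds six atoms and is fused to the five-membered ring at C6 and C7.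

Now I follow the forecast, one step at a time. The forecaster judged partner B to be a strong partner for this closure. It reasoned that the filled orbital of the diene would feed the empty orbital of the imide. The forecaster argued that fluorine would withdraw inductively and give back lone-pair density. It concluded that the diene would be roughly as reactive as an unsubstituted one. The forecaster expected a moderate electronic cost for closing two bonds. It thought that bringing two molecules together would add a large entropic penalty. Those two costs were what it combined into its barrier.

Next, the geometry. The forecaster reasoned that C9 would carry less orbital density than the free end C4. It expected C4-C6 to be the shorter of the two forming bonds at the saddle point. Both should stand well beyond their final single-bond lengths. The forecaster pictured a transition state central in its bonding progress.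

I open the calculation with the path itself. The path runs in one stage. The saddle point has the endo shape, and its reacting atoms form a ring of six.

I take the forming bonds one at a time. The optimised saddle point has C4-C6 at 2.22 Å at the transition state. The forecast of 2.20 Å for C4-C6 came out 0.02 Å too short, which counts as a hit. On the fluorine side the structure has C9-C7 at 2.32 Å. The forecast of 2.36 Å for C9-C7 came out 0.04 Å too long, which counts as a hit. For scale, the product has C4-C6 at 1.54 Å at the product end of the path and C9-C7 at 1.55 Å.

Lengths alone leave me short of a measure of progress. Bond orders come next, and the bond orders are of Wiberg's kind, in the IAO basis and the charges are IAO charges, at B3LYP-D3(BJ)/def2-SVP. The two forming bonds carry a bond order of 0.35 for C4-C6 at the transition state and a bond order of 0.28 for C9-C7. Along the chain of partner A I read a bond order of 1.37 for C5-C1, a bond order of 1.50 for C4-C5 and a bond order of 1.47 for C1-C9. In partner B the ring bond has a bond order of 1.47 for C6-C7.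

How far have the bonds come? C4-C6 stands at 34% of its change in bond order, and C9-C7 stands at 29% of its change in bond order. On average the two forming bonds stand at 31% of their change in bond order. The structure has a synchronicity of 0.91 at the transition state. The blind forecast that the transition state would be central does not hold: the saddle point is early.

What about charge between the partners? Partner A has given up 0.16 e of charge at the transition state, and partner B has taken up 0.16 e of charge at the transition state.

Now I commit to energies. Here the level is ωB97M-V/def2-TZVP//B3LYP-D3(BJ)/def2-SVP in the gas phase, energies are told in free energy (low modes after Grimme, 1 M) and a barrier is measured from the separated molecules, save where something else is named. Which orbital pair lies closer? The gap from the HOMO of partner A to the LUMO of partner B at B3LYP-D3(BJ)/def2-SVP, 3.6 eV, is smaller than the gap from the HOMO of partner B to the LUMO of partner A at B3LYP-D3(BJ)/def2-SVP, 6.7 eV.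

The balance of the whole step comes next, and the calculation has a reaction energy of -31.1 kcal/mol between the separate, relaxed molecules of the two sides, in free energy (low modes after Grimme, 1 M) at ωB97M-V/def2-TZVP//B3LYP-D3(BJ)/def2-SVP in the gas phase.

Does the medium touch the climb? Going from the gas phase to the SMD (solvation model based on density) continuum model of acetonitrile at B3LYP-D3(BJ)/def2-SVP, in electronic energy, lowers the barrier, counted from the separated molecules, by 1.2 kcal/mol. Going from the gas phase to the SMD (solvation model based on density) continuum model of toluene at B3LYP-D3(BJ)/def2-SVP, in electronic energy, moves the barrier, counted from the separated molecules, by 0.0 kcal/mol: the two values count as about the same.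

That leaves one question. How high is the climb? With the saddle point and the minima on both sides kept as optimised at B3LYP-D3(BJ)/def2-SVP, the barrier in free energy (low modes after Grimme, 1 M) above the separated molecules in the gas phase comes to 20.0 kcal/mol at B3LYP-D3(BJ)/def2-SVP, 19.8 kcal/mol at B3LYP-D3(BJ)/6-31G(d), 24.0 kcal/mol at ωB97X-D/def2-SVP, 28.3 kcal/mol at ωB97X-D/def2-TZVP and 26.7 kcal/mol at ωB97M-V/def2-TZVP. The blind forecast of 24.0 kcal/mol for the barrier in free energy (low modes after Grimme, 1 M) above the separated molecules at ωB97M-V/def2-TZVP//B3LYP-D3(BJ)/def2-SVP in the gas phase came out 2.7 kcal/mol too low.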